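Here is your molecule: `C[C@H:5](/N=c1\c(O)c(O)\c1=N/c1ccc(C#N)cc1)[CH:6]1[CH2:4][CH2:2][CH2:1][CH2:3][CH2:7]1`. Start at the far end, with the cyano group on the benzene ring. Opposite that group on the benzene ring sits a nitrogen, joined by a double bond to a four-membered carbon ring. That ring carries two hydroxyl groups on neighbouring carbons, and its other carbon pair holds the two imine nitrogens. Cross to the second nitrogen and you reach C5, which bears a methyl group and one hydrogen. C5 is bonded to C6, and C6 belongs to a six-membered carbon ring. What moves here? What happens here is a cyclohexane ring leaving its chair. Follow the ring atoms in order: C6-C4-C2-C1-C3-C7, then back to C6. The energies and structures were produced by OrbMol v2, a neural network potential.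

A forecaster looked at this drawing and began with the bare ring, reasoning that leaving a chair meant crossing a crest where several ring bonds were forced towards eclipsing, with the twist-boat waiting below that crest yet above the chair. The forecaster then noted that this start was no unstrained chair: C5, a branched carbon, sat axial on C6 and suffered gauche contacts with the axial hydrogens on C2 and C3. Rotation about the C5-C6 bond could turn the hydrogen of C5 inward, the forecaster reasoned, and that limited the penalty without removing it. In the twist-boat, the forecaster judged, C5 could take a pseudo-equatorial or isoclinal position and shed most of those contacts, which brought the end down towards the start. At the crest only part of that relief had developed, and the branched group added torsional crowding around C6, leaving the climb only a little below that of the bare ring. The diimine core and the cyanophenyl group, rigid and remote, were taken as a large, passive weight on the nitrogen, provided the side chain held its conformation.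

Now turn to what the calculation found. In the chair, C5 on C6 is axial. The path starts from this chair, which need not be the lower one. The ring sets out as a chair and finishes as a twist-boat. The total pucker of the ring is 0.57 Å in the chair, 0.59 Å at the saddle and 0.76 Å in the twist-boat. How far up does the ring go? Counting starts at the first minimum, in gas-phase electronic energy. The path opens with a climb of 9.9 kcal/mol to the saddle point. The path started from one initial conformer. On the barrier the forecaster gave 9.6 kcal/mol, which is 0.3 kcal/mol too low. And where does the path settle? The end lies 5.5 kcal/mol above the start. The guess for end minus start, 4.0 kcal/mol, lay 1.5 kcal/mol too low. The potential approximates ωB97M-V in def2-TZVPD. The twist-boat sits behind a return barrier of 4.4 kcal/mol. This is the first leg of a ring inversion; the way on to the other chair was not computed.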